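`COC(=O)[C:6]1=[C:7](N(C)C(C)=O)[C@@H:9]2O[C@H:4]1[CH:2]=[CH:3]2`

In the bicyclic reactant, C6 bears a methyl ester group and C7 the nitrogen of an amide, substituted further by a methyl and an acetyl group; C9 and C4, the two bridgehead carbons, each bear one hydrogen and share a bridging oxygen. The step as drawn is `COC(=O)[C:6]1=[C:7](N(C)C(C)=O)[C@@H:9]2O[C@H:4]1[CH:2]=[CH:3]2>>COC(=O)[C:6]#[C:7]N(C)C(C)=O.o1[cH:9][cH:3][cH:2][cH:4]1`. The step drawn here, read from left to right, is a retro-Diels-Alder loss of an alkyne from a 7-oxanorbornadiene to a furan. On the left stands one molecule, `COC(=O)[C:6]1=[C:7](N(C)C(C)=O)[C@H:9]2[CH:3]=[CH:2][C@@H:4]1O2`, in which C6-C7 and C3-C2 are drawn as double bonds. On the right stand two molecules: the alkyne `COC(=O)[C:6]#[C:7]N(C)C(C)=O`, with the ester group and the amide nitrogen on the two ends of its triple bond, and the furan `[cH:2]1[cH:3][cH:9]o[cH:4]1`, a five-membered ring of four carbons and one oxygen. Two bonds break, C9-C7 and C4-C6, and both are drawn as single bonds in the reactant. They differ in what sits at one end: C9-C7 ends at the carbon bearing the nitrogen, and C4-C6 ends at the carbon bearing the ester group. No pair of atoms that stands apart in the reactant is bonded on the product side. C6-C7 rises to a triple bond. C9-C3 rises to a double bond, C2-C4 rises to a double bond as well, and C3-C2 drops to a single bond. C9 and C4 become the two furan carbons bound to oxygen. A single level serves throughout, B3LYP-D3(BJ)/def2-SVP in the gas phase, for geometries and harmonic frequencies too; throughout this class one molecule becomes two; a reaction energy here is the product side's energy less the reactant side's, taken between the separate, relaxed molecules of the two sides; each species counts as an ideal gas at 1 atm, 298.15 K. For this step the calculation gives a reaction energy of 19.7 kcal/mol in electronic energy and of 1.5 kcal/mol in free energy: its correction is -18.2 kcal/mol. By itself the entropy term is -16.0 kcal/mol: each of the two products has translation and rotation of its own, where the one reactant had a single share; the rest of the correction, -2.2 kcal/mol, is zero-point energy and thermal enthalpy. Taking every class together, over 8,144 computed steps in which one molecule becomes two, none larger than 24 non-hydrogen atoms, the median correction is -15.1 kcal/mol, four in five from -17.1 kcal/mol to -13.3 kcal/mol; for a step whose class is not counted, that gives: electronic reaction energy less 15.1 kcal/mol, margin 2.0 kcal/mol. The margin is too narrow for some kinds of splitting, though, which take off about 18 kcal/mol. In this class by itself 242 steps are counted: a median correction of -15.6 kcal/mol, with four in five from -17.3 kcal/mol to -14.8 kcal/mol; this step's own correction lies under that range. The reaction energy in free energy of a further step of this class is estimated by its electronic reaction energy less 15.6 kcal/mol, the margin being 1.7 kcal/mol, that range's farthest reach from its median; the two margins come from how far the corrections scatter; the error of the level itself is in neither. Worked on this step, the rule by the count of molecules gives 4.6 kcal/mol; computed: 1.5 kcal/mol; 3.1 kcal/mol apart, outside the count's margin of 2.0 kcal/mol. The class's rule yields 19.7 kcal/mol less 15.6 kcal/mol, that is 4.1 kcal/mol, and leaves 2.6 kcal/mol to the computed 1.5 kcal/mol: outside the class's margin of 1.7 kcal/mol; the nearer estimate is the class's.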